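`C[Si](C)(C)[C-:6]([CH:2]=[CH2:5])[N+:7](C)=[CH2:8]>>C[Si](C)(C)[C:6]1=[CH:2][CH2:5][CH2:8][N:7]1C`

`C[N+:7]([C-:6](c1cccc(C(F)(F)F)c1)[CH:2]=[CH2:5])=[CH2:8]>>C[N:7]1[C:6](c2cccc(C(F)(F)F)c2)=[CH:2][CH2:5][CH2:8]1`

The pair shown is made of two reactions of a single class: from left to right as drawn, a 1,5-electrocyclisation of a C-vinyl azomethine ylide each time.

Both the trimethylsilyl member and the 3-(trifluoromethyl)phenyl member are built on the same chain of atoms, C5, C2, C6, N7, C8, with a methyl group on N7. The left-hand side of each is an open chain with two formal charges, minus on C6 and plus on N7, and with a double bond at each end of the chain: C2-C5 at one end, N7-C8 at the other. The right-hand side of each is a neutral five-membered ring. Its ring atoms are N7, C6, C2, C5 and C8.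

The right-hand side has one new connection that the left-hand side lacks: C8-C5, which closes the ring. C2-C5 drops to a single bond, N7-C8 drops to a single bond, and C6-C2 rises to a double bond. Both formal charges are gone on the right.

The one group that changes sits on C6. In the trimethylsilyl member it is joined to C6 through silicon; in the 3-(trifluoromethyl)phenyl member it is joined through a carbon of a benzene ring, with the trifluoromethyl group in the meta position of that ring. On the left, C6 is the negatively charged carbon, bonded to C2 and N7, so the group stands directly on an atom whose bonds change. On the right, C6 is a ring carbon, double-bonded to C2 and single-bonded to N7, and the group stands on it there too. C5 and C8, the ends of the new bond, each lie two bonds from C6.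

Either member's reaction energy is a difference between the reactant and the product, each at its lowest located minimum: right-hand side less left-hand side; the level B3LYP-D3(BJ)/def2-SVP and the gas phase are common to the four reaction energies; the four numbers rest on the structures optimised at B3LYP-D3(BJ)/def2-SVP, on which the harmonic frequencies are computed at the same level; lower means more negative or less positive, and a lower member is named only where the two differ by more than 1.0 kcal/mol; each free energy is that of ideal gases at 1 atm and 298.15 K.

In electronic energy, -41.0 kcal/mol is computed as the reaction energy of the trimethylsilyl member, -38.1 kcal/mol as that of the 3-(trifluoromethyl)phenyl member, so that the trimethylsilyl member lies 2.9 kcal/mol lower.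

The trimethylsilyl member has a reaction energy of -39.1 kcal/mol in free energy, the 3-(trifluoromethyl)phenyl member one of -35.1 kcal/mol, so that the trimethylsilyl member lies 4.0 kcal/mol lower.

Run the 3-(trifluoromethyl)phenyl member's reaction forwards and the trimethylsilyl member's backwards, on paper: the energy of that exchange is the 3-(trifluoromethyl)phenyl member's reaction energy less the trimethylsilyl member's.

On going from electronic energy to free energy the reaction energy of the trimethylsilyl member shifts by +1.9 kcal/mol, the one of the 3-(trifluoromethyl)phenyl member by +3.0 kcal/mol; the difference was +2.9 kcal/mol and becomes +4.0 kcal/mol: a change of 1.1 kcal/mol.

From 78 reactions of this class 122 pairs were formed and counted: 0.3 kcal/mol is the median size of a difference's change, 2.7 kcal/mol that of a reaction energy's shift; in eight pairs out of ten the change is 0.9 kcal/mol or less; ranking is possible in electronic energy for 107 pairs: in free energy the ranking comes out the same in 100, opposite in none, too close to call in 7; this pair was itself counted.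

For one more pair from the class, take the difference as it stands in electronic energy and use that value in free energy: eight pairs out of ten stay within 0.9 kcal/mol; in 100 of the 107 ranked pairs the lower member stays the same; for a single reaction energy the median shift is 2.7 kcal/mol, two times the difference's 0.3 kcal/mol or more; the accuracy of the harmonic treatment is not what these counts test.

The rule, applied to this pair, misses by 1.1 kcal/mol, outside the 0.9 kcal/mol allowed; the ranking is the same both times: the trimethylsilyl member lies lower in electronic energy and in free energy.

How often such an estimate holds was counted on some computed cases of the class; for further cases it may hold less often.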